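The question: which bonds change in the step `C/[CH:2]=[C:8](/C)C[C:7](C)(C)[CH:4]=O>>C[CH:2]([CH:4]=O)[C:8]1(C)C[C:7]1(C)C`, and what barrier does the calculation give for it? A formyl group, whose carbon is C4, sits on C7, and two methyl groups share that quaternary carbon with it. C2 and C8 are the two ends of a carbon-carbon double bond: C2 bears a hydrogen and a methyl group, and C8 bears a methyl group and a methylene group. That methylene group links C8 to C7, so both carbons are bonded to the same methylene carbon. Its class: steps of two public data sets, computed anew, in which bonds between the same elements form, break and change their order in the same pattern.

The reactant is an open-chain aldehyde with one carbon-carbon double bond in its chain; it holds no ring and no formal charge. The product is an isomer of it. Two bonds form and one breaks, and all three join carbon to carbon. C7-C4 breaks, which takes the formyl group off C7. C4-C2 forms, which places the formyl group on C2. C7-C8 forms between the two carbons that flank the methylene group. C8-C2 drops to a single bond. At the saddle point the reacting atoms C2, C4, C7 and C8 form a ring of four atoms.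

New in the product is a cyclopropane ring, made up of C7, C8 and the methylene carbon. C7 there bears its two methyl groups, and C8 bears its methyl group and C2 as a substituent outside the ring. C2 is now a saturated carbon that bears the formyl group, a methyl group and a hydrogen. The carbon-oxygen double bond of the formyl group is drawn the same on both sides.

Counted from the minimum at the reactant end of the path: electronic energies, gas phase, geometries from B3LYP-D3(BJ)/def2-SVP throughout. -1.2 kcal/mol: by so much this step's barrier moves from B3LYP/def2-SVP, 67.4 kcal/mol, to B3LYP-D3(BJ)/def2-SVP, 66.2 kcal/mol. For that change the class's median is -0.5 kcal/mol over 256 steps computed alike; eight of ten lie between -1.8 kcal/mol and +0.2 kcal/mol; this step lies inside that span. A small median move, -0.5 kcal/mol: what counts on a next step of this class computed alike is the allowance, 1.3 kcal/mol around the barrier at B3LYP/def2-SVP with the median added: it held in eight of ten or more of these steps. For this step the sum is 66.9 kcal/mol and the barrier at B3LYP-D3(BJ)/def2-SVP 66.2 kcal/mol: 0.7 kcal/mol apart, within the allowance; with nothing added the two barriers lie 1.2 kcal/mol apart; this step is one of the 256 steps counted.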